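`O=[C:8]=[C:5](F)F.CC[C:7]#[C:6]c1ccco1`

One group separates the two reactions: the substituent on C6 is 2-furyl in one member and cyclobutyl in the other. The partner common to both is `O=[C:8]=[C:5](F)F`, with C8 as its carbonyl carbon and C5 as the carbon that bears the two fluorines. The 2-furyl member is drawn as `O=[C:8]=[C:5](F)F.CC[C:7]#[C:6]c1ccco1>>CC[C:7]1=[C:6](c2ccco2)[C:8](=O)[C:5]1(F)F`, and the cyclobutyl member as `O=[C:8]=[C:5](F)F.CC[C:7]#[C:6]C1CCC1>>CC[C:7]1=[C:6](C2CCC2)[C:8](=O)[C:5]1(F)F`. Two bonds form, C5-C7 and C8-C6, while C5-C8 drops to a single bond and C6-C7 drops from a triple to a double bond. The product is drawn with a four-membered ring. The varied group sits directly on C6, an atom that gains a bond. C7, the neighbour of C6, gains a bond as well and carries the ethyl group in both members.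

What does replacing the 2-furyl ring by the cyclobutyl ring do to the barrier? Does the new bond at C6 look alike in the two transition states, and what of the new bond at C7?

Energies are given in electronic energy at ωB97M-V/def2-TZVP//B3LYP-D3(BJ)/def2-SVP in the gas phase and a barrier is counted from the complex of the two partners, unless something else is named. For this exchange of groups, going from the 2-furyl member to the cyclobutyl member lowers the barrier in electronic energy above the complex of the two partners at ωB97M-V/def2-TZVP//B3LYP-D3(BJ)/def2-SVP in the gas phase by 3.1 kcal/mol, from 8.7 kcal/mol to 5.6 kcal/mol.

Charges are IAO charges and bond orders are Wiberg bond orders in the IAO basis, at B3LYP-D3(BJ)/def2-SVP. The place to begin is the atom that carries the change, and the new bond there is C8-C6. C8-C6 at the transition state of the 2-furyl member, 1.96 Å, is longer than that bond at the transition state of the cyclobutyl member, 1.91 Å. The other new bond, C5-C7, joins the difluorinated carbon to the neighbour of C6. How do the two bonds stand within each member? C5-C7 at the transition state of the 2-furyl member, 2.76 Å, is longer than C8-C6, 1.96 Å, and at the transition state of the 2-furyl member, C8-C6 is further along than C5-C7. In the second member, C8-C6 at the transition state of the cyclobutyl member, 1.91 Å, is shorter than C5-C7, 2.74 Å, and at the transition state of the cyclobutyl member, C5-C7 is less advanced than C8-C6. Across the pair, the two members are about the same in the C5-C7 distance, the charge on C5 and the charge on C8, all at the transition state.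

Charge is the next thing to compare, on C6 and C7, the two atoms of the drawn triple bond. The 2-furyl member has a charge of -0.03 e on C6 at the transition state of the 2-furyl member and a charge of 0.07 e on C7. The cyclobutyl member has a charge of -0.01 e on C6 at the transition state of the cyclobutyl member and a charge of 0.05 e on C7.

Where on the path does the saddle point stand? In the calculation, the transition state is early in both members. And where does the step end? Between the two products, the reaction energy in electronic energy between the minima at the two ends of the path at ωB97M-V/def2-TZVP//B3LYP-D3(BJ)/def2-SVP in the gas phase for the 2-furyl member, -73.9 kcal/mol, is lower than that for the cyclobutyl member, -70.9 kcal/mol.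

A second reading of the barriers comes from the geometry calculations themselves. The 2-furyl member has a barrier of 7.2 kcal/mol in electronic energy above the complex of the two partners at B3LYP-D3(BJ)/def2-SVP in the gas phase for the 2-furyl member. The cyclobutyl member comes to a barrier of 4.3 kcal/mol in electronic energy above the complex of the two partners at B3LYP-D3(BJ)/def2-SVP in the gas phase for the cyclobutyl member.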